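What sits on the reacting atoms of `[CH2:6]=[CH:9][CH2:7][O:2][C:1](=[CH2:5])CO`? C1 carries a hydroxymethyl group. It is also bonded to O2 and, by a double bond, to the methylene end C5. O2 is bonded to C7, a methylene group, and C7 is joined to C9. C9 bears one hydrogen and is double-bonded to the methylene end C6. The hydroxymethyl group on C1 is the one substituent on the six-atom chain C5, C1, O2, C7, C9, C6.

Which bonds change? The reaction is `OC[C:1]([O:2][CH2:7][CH:9]=[CH2:6])=[CH2:5]>>OC[C:1](=[O:2])[CH2:5][CH2:6][CH:9]=[CH2:7]`. C5-C6 forms and O2-C7 breaks. C1-O2 rises to a double bond and C7-C9 rises to a double bond. C5-C1 drops to a single bond and C9-C6 drops to a single bond. The product is `[CH2:7]=[CH:9][CH2:6][CH2:5][C:1](=[O:2])CO`. In it C1 is a carbonyl carbon that still holds the hydroxymethyl group. C5 and C6 are now two adjacent methylene groups, and C7 has become the methylene end of a double bond to C9.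

What then separates the two paths? Both change these very bonds and end in this product. The fork lies in the shape of the transition state, where the reacting atoms form a ring of six atoms: a boat on one path, a chair on the other.

What should the shape alone do? The forecaster reasoned that the hydroxymethyl group would stay outside the six-atom array and would act on both paths almost equally. The group might also reach toward O2 in either shape, and that effect should largely cancel. The forecaster reasoned that no substituent on the ring atoms would set one shape apart from the other. In the boat the partial double bonds would be eclipsed. The central atoms of the two three-atom fragments would also lie over one another, and the forecaster judged that this would cost energy. The forecaster expected that the chair path would have the lower barrier, and it guessed a definite figure for the gap between the two.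

The level is ωB97M-V/def2-TZVP//B3LYP-D3(BJ)/def2-SVP in the gas phase and the energies are given in electronic energy, unless something else is named; a barrier is counted from the reactant at its lowest located minimum. On the order of the two paths, the blind forecast that the chair path would have the lower barrier holds: the barrier in electronic energy above the reactant at its lowest located minimum at ωB97M-V/def2-TZVP//B3LYP-D3(BJ)/def2-SVP in the gas phase on the chair path, 30.4 kcal/mol, is lower than that on the boat path, 34.6 kcal/mol. The blind forecast of 6.0 kcal/mol for the gap by which the chair path would lie below the other, both barriers taken in electronic energy above the reactant at its lowest located minimum at ωB97M-V/def2-TZVP//B3LYP-D3(BJ)/def2-SVP in the gas phase, came out 1.8 kcal/mol too large, which counts as a hit.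

What is the verdict on the two barriers? In the calculation, the barrier in electronic energy above the reactant at its lowest located minimum at ωB97M-V/def2-TZVP//B3LYP-D3(BJ)/def2-SVP in the gas phase of the boat path lies 4.2 kcal/mol above that of the chair path, and the chair path is favoured over the boat path, of the paths computed.

Does the end point of the reaction set the two paths apart? The reaction energy in electronic energy between the separate, relaxed molecules of the two sides at ωB97M-V/def2-TZVP//B3LYP-D3(BJ)/def2-SVP in the gas phase on the chair path, -22.6 kcal/mol, and that on the boat path, -22.6 kcal/mol, are about the same.

The transition states themselves come next. The bond orders are of Wiberg's kind, in the IAO basis, at B3LYP-D3(BJ)/def2-SVP. The two paths are about the same in the mean share of their change in bond order that the two forming and breaking bonds have made and the share of its change in bond order that C5-C6 has made, all at the transition state.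

Which of the two bonds, C5-C6 or O2-C7, has moved further at each saddle point? O2-C7 is further along than C5-C6 at the boat transition state, and O2-C7 is further along than C5-C6 at the chair transition state.

How far has the breaking bond come on each path? The share of its change in bond order that O2-C7 has made at the chair transition state, 50%, is smaller than that at the boat transition state, 57%.

The next measure of the two saddle points is their synchronicity. The synchronicity at the chair transition state, 0.71, is larger than that at the boat transition state, 0.63.

One further pair of barriers remains. The barrier in electronic energy above the reactant at its lowest located minimum at B3LYP-D3(BJ)/def2-SVP in the gas phase on the boat path, 27.6 kcal/mol, is higher than that on the chair path, 24.0 kcal/mol.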